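`CCC[C@@H:8](C)[C:5](=O)[N:1]=[N+:9]=[N-:3]>>CCC[C@@H:8](C)[N:1]=[C:5]=O.[N:9]#[N:3]`

`COC[C@H:8](C)[C:5](=O)[N:1]=[N+:9]=[N-:3]>>COC[C@H:8](C)[N:1]=[C:5]=O.[N:9]#[N:3]`

Taken from left to right as drawn, the one reaction is a Curtius rearrangement and so is the other.

The propyl member and the methoxymethyl member both have one molecule on the left-hand side and two on the right-hand side, and the reacting atoms carry the same labels in each. On the left-hand side stands an acyl azide: the carbonyl carbon C5 sits between C8 and N1, and N1, N9 and N3 make up the azide chain. On the right-hand side stand an isocyanate, in which N1 sits between C8 and C5, and a molecule of nitrogen made of N9 and N3. Reading across, the right-hand side has one new bond, C8-N1. C8-C5 and N1-N9 are gone. C5-N1 rises to a double bond, N9-N3 rises to a triple bond, and the formal charges on N9 and N3 disappear.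

The one change between the members is the group on C8: a propyl group in the propyl member, a methoxymethyl group in the methoxymethyl member. On both sides of each reaction that group sits directly on C8, and C8 is itself an atom whose bonds change, swapping C5 for N1 as a neighbour. The oxygen of the methoxymethyl group stands one carbon away from C8, in the position where the propyl group has a methylene.

Either member's reaction energy is a difference between the separate, relaxed molecules of the two sides: right-hand side less left-hand side; two reaction energies within 1.0 kcal/mol of each other are too close to call; otherwise the more negative one is named as the lower; structures are not part of the comparison: reactants and products are those of B3LYP-D3(BJ)/def2-SVP, and so are the harmonic frequencies; the level B3LYP-D3(BJ)/def2-SVP and the gas phase are common to the four reaction energies; in the free energies the temperature is 298.15 K and each molecule is an ideal gas at 1 atm; two product molecules have more free motion than the one reactant had, and only the free energy counts that gain of entropy.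

For the reaction energy in electronic energy the calculation returns -45.0 kcal/mol for the propyl member and -46.1 kcal/mol for the methoxymethyl member: a difference of 1.1 kcal/mol, and the methoxymethyl member lies lower.

In free energy the reaction energy of the propyl member is -57.7 kcal/mol and that of the methoxymethyl member -58.1 kcal/mol: too close to call, the difference being 0.4 kcal/mol.

The difference, the methoxymethyl member's reaction energy less the propyl member's, is itself a reaction energy: that of a formal exchange, the methoxymethyl member's reaction run forwards and the propyl member's run backwards.

From electronic energy to free energy, -12.7 kcal/mol is the shift of the propyl member's reaction energy and -12.0 kcal/mol that of the methoxymethyl member's; that takes the difference from -1.1 kcal/mol to -0.4 kcal/mol: a change of 0.7 kcal/mol.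

Within the class (297 counted pairs from 203 reactions), the median shift of a reaction energy is 12.7 kcal/mol in size, the median change of a difference 0.4 kcal/mol; eight in ten differences change by 0.8 kcal/mol or less; for the 148 pairs that can be ranked in electronic energy, the ranking in free energy is the same in 126, reversed in none and too close to call in 22; that count includes this pair.

Given a further pair from this class, estimate the difference in free energy by the one in electronic energy; eight times out of ten the two lie within 0.8 kcal/mol; of the 148 ranked pairs the ranking survives in 126; single reaction energies are shifted at least twice as much, 12.7 kcal/mol against 0.4 kcal/mol in the median; agreement between the two settings is counted; the accuracy of the harmonic treatment is a separate matter.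

This pair's own difference changes by 0.7 kcal/mol between the two settings, within the rule's 0.8 kcal/mol; in electronic energy the lower reaction energy belongs to the methoxymethyl member; in free energy the call is too close.

How often such an estimate holds was counted on some computed cases of the class; for further cases it may hold less often.

With the geometries unchanged, a better level, ωB97M-V/def2-TZVP, gives electronic reaction energies of -53.8 kcal/mol for the propyl member and -55.1 kcal/mol for the methoxymethyl member.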